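`Brc1ccc([C@@H:5]2[CH:2]=[CH:1][CH2:3]2)cc1`

A para-bromophenyl group sits on C5 in `Brc1ccc([C@@H:5]2[CH:2]=[CH:1][CH2:3]2)cc1>>Brc1ccc(/[CH:5]=[CH:2]\[CH:1]=[CH2:3])cc1`, and C5 is one of the two saturated ring carbons; the other, C3, is a methylene group.

The step drawn here, read from left to right, is an electrocyclic ring opening of a cyclobutene.

What is the reactant? It is a cyclobutene with one substituent: a four-membered carbon ring holding one double bond and carrying the para-bromophenyl group.

How is the ring connected? It runs from C5 to C2, on to C1, on to C3, and back to C5. C2 and C1 are the two alkene carbons, and each bears one hydrogen. C3 bears two hydrogens. C5 bears one hydrogen and the aryl group, and it is the one stereocentre of the molecule, drawn as a single configuration.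

What stands next to the reacting atoms? The aryl group is bonded directly to C5, one end of the ring bond C5-C3. C5 is also the neighbour of the alkene carbon C2. The bromine stands para to C5 on the benzene ring, and none of the bonds of that benzene ring changes in this step.

Which bonds change? C5-C3 breaks, and the ring is lost with it. C5-C2 rises to a double bond. C1-C3 rises to a double bond. C2-C1 drops to a single bond. No hydrogen changes its carbon, and the bromine stays where it is.

What is new in the product? It is an open conjugated diene with two new double bonds, which are linked through C2-C1. C3 is now a terminal methylene end. C5 now bears the aryl group and one hydrogen on a double bond, and it is no longer a stereocentre. Across C5-C2, the aryl group and C1 are drawn cis.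

Counted from the reactant at its lowest located minimum; in this class one molecule passes through the saddle point; all at B3LYP-D3(BJ)/def2-SVP, geometries and harmonic frequencies too, as an ideal gas at 298.15 K and 1 atm.

Added here are the changes in zero-point energy and thermal enthalpy and the entropy term, which is minus the temperature times the change in entropy.

This reaction's barrier: 35.4 kcal/mol in electronic energy, 33.8 kcal/mol in free energy; the correction is -1.6 kcal/mol.

Four in five of 208 counted reactions of the class show a correction from -2.5 kcal/mol to -1.3 kcal/mol, median -1.8 kcal/mol; here it lies inside that range.

For a further reaction of the class: its electronic barrier less 1.8 kcal/mol, margin 0.7 kcal/mol: enough in at least four of five counted reactions.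

What the median correction gives here, 33.6 kcal/mol, misses the computed 33.8 kcal/mol by 0.2 kcal/mol: inside the margin.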